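The bonds to be made and the bonds to be given up can all be read off the labelled drawing: `CC(=O)[C:5]#[N+:7][O-:2].C[C:8]#[C:4]C#N>>CC(=O)[c:5]1[n:7][o:2][c:4](C#N)[c:8]1C`. As drawn, from left to right, this step is a 1,3-dipolar cycloaddition of a nitrile oxide to an alkyne. Two bonds form, C5-C8 and O2-C4, and each joins one molecule to the other. On the left stand two open-chain molecules. One, `CC(=O)[C:5]#[N+:7][O-:2]`, is the nitrile oxide, with a triple bond C5-N7, an acetyl group on C5, a formal plus charge on N7 and a formal minus charge on O2. The other, `C[C:8]#[C:4]C#N`, is the alkyne, with its triple bond C8-C4, a methyl group on C8 and a cyano group on C4. On the right stands one molecule, `CC(=O)[c:5]1[n:7][o:2][c:4](C#N)[c:8]1C`, an isoxazole: a five-membered ring of C5, N7, O2, C4 and C8. The formal charges on N7 and O2 are gone on this side. Written with alternating ring bonds, the triple bond C5-N7 drops to a double bond, and the triple bond C8-C4 drops to a double bond too. No atom leaves either molecule. The drawing also fixes which end goes where: the acetyl-bearing C5 is joined to the methyl-bearing C8, and O2 is joined to the cyano-bearing C4. Throughout this class two molecules become one; a reaction energy here is the product side's energy less the reactant side's, taken between the separate, relaxed molecules of the two sides; geometries, harmonic frequencies and energies are all computed at B3LYP-D3(BJ)/def2-SVP in the gas phase; each species counts as an ideal gas at 1 atm, 298.15 K. For this step the calculation gives a reaction energy of -75.5 kcal/mol in electronic energy and of -58.4 kcal/mol in free energy: its correction is +17.1 kcal/mol. The entropy term alone comes to +14.2 kcal/mol: the product is one molecule where two moved and turned freely, and that motion is now vibration; the rest of the correction, +2.9 kcal/mol, is zero-point energy and thermal enthalpy. Across all classes, over 22,021 computed steps in which two molecules become one (none larger than 28 non-hydrogen atoms), +18.1 kcal/mol is the median correction, and from +16.1 kcal/mol to +19.7 kcal/mol lie four in five; without a class to go by, the estimate is the electronic reaction energy plus 18.1 kcal/mol, give or take 2.0 kcal/mol. That count is mostly of cycloadditions, though, and a whole class of any kind can lie outside its margin, often at about 15 kcal/mol. The 231 steps counted for this class have their median correction at +18.6 kcal/mol, and four in five of the corrections lie between +17.1 kcal/mol and +20.4 kcal/mol; this step's own correction lies at the lower end of that range. On a further step of the class the estimate of the reaction energy in free energy is its electronic reaction energy plus 18.6 kcal/mol, give or take 1.8 kcal/mol (how far that range reaches from its median); neither margin says how accurate a reaction energy is at this level: each measures the spread of the correction. The coarser rule, worked on this step, gives -57.4 kcal/mol where the calculation has -58.4 kcal/mol: 1.0 kcal/mol apart, inside the coarser rule's margin of 2.0 kcal/mol. The class's rule yields -75.5 kcal/mol plus 18.6 kcal/mol, that is -56.9 kcal/mol, and leaves 1.5 kcal/mol to the computed -58.4 kcal/mol: inside the class's margin of 1.8 kcal/mol; on this step the rule by the count of molecules is the closer of the two.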